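In `C=[C:6]=[CH:2][CH2:5][CH2:3][CH:9]=[CH2:4]>>C=[C:6]([CH:2]=[CH2:5])[CH2:4][CH:9]=[CH2:3]`, the bond C6-C4 has to be made and the bond C5-C3 has to be broken. As drawn, from left to right, this step is a Cope rearrangement. The reactant `C=[C:6]=[CH:2][CH2:5][CH2:3][CH:9]=[CH2:4]` is an open chain of seven carbon atoms with three carbon-carbon double bonds, and it carries nothing but hydrogen on that chain. At one end lies an allene unit: an unlabelled terminal methylene carbon is double-bonded to C6, C6 is double-bonded to C2, and C2 bears one hydrogen. At the other end lies a vinyl group, made up of C9, which bears one hydrogen, and the terminal methylene carbon C4. Two methylene carbons link these units, C5 on C2 and C3 on C9, and the bond between them is the one that is lost. The new bond joins the central carbon of the allene unit, C6, to the vinyl terminus, C4. In the same step, C6-C2 drops to a single bond and C2-C5 rises to a double bond. On the other side of the chain, C9-C4 drops to a single bond and C3-C9 rises to a double bond. The double bond from C6 to the unlabelled methylene carbon stands on both sides of the reaction as drawn. In the product `[CH2:3]=[CH:9][CH2:4][C:6](=C)[CH:2]=[CH2:5]`, C6 now bears that methylene carbon, a vinyl group made up of C2 and C5, and the methylene carbon C4, which in turn bears a vinyl group made up of C9 and C3; C5 and C3 are now terminal methylene carbons. At the saddle point, the reacting atoms form a ring of six atoms in a chair shape. Both barriers are electronic energies in the gas phase, counted from the reactant at its lowest located minimum, on geometries from B3LYP-D3(BJ)/def2-SVP. This step's barrier reads 29.9 kcal/mol at B3LYP-D3(BJ)/def2-SVP and 31.2 kcal/mol at B3LYP-D3(BJ)/def2-TZVP, a move by +1.3 kcal/mol. Eight of ten of the 506 steps of its class computed alike show a move between -1.0 kcal/mol and +0.7 kcal/mol, with a median of -0.3 kcal/mol: this step lies over the upper end of that span. A small median move, -0.3 kcal/mol: on a next step of this class computed alike allow for 1.0 kcal/mol around the barrier at B3LYP-D3(BJ)/def2-SVP with the median added: so near the sum came to the barrier at B3LYP-D3(BJ)/def2-TZVP in eight of ten or more of these steps. Tried on this step: 29.6 kcal/mol expected, 31.2 kcal/mol found at B3LYP-D3(BJ)/def2-TZVP: off by 1.6 kcal/mol, outside the allowance.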